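Start with what you can read off the drawing: `C/[N+:6]([CH2-:5])=[CH:4]/[C:2](C)=[O:3].C[C:9]#[C:10]c1ncco1>>C[N:6]1[CH2:5][C:10](c2ncco2)=[C:9](C)[C@H:4]1[C:2](C)=[O:3]`. In `[CH2-:5]/[N+:6](C)=[CH:4]\[C:2](C)=[O:3]` an acetyl group sits on C4 and a methyl group on N6. The alkyne carries a methyl group on C9. Two bonds form, C4-C9 and C5-C10. The product `CC(=O)[C@@H]1C(C)=C(c2ncco2)CN1C` has a five-membered ring.

What has been changed between the two reactions? One group, on C10, an atom that gains a bond. In the oxazol-2-yl member the alkyne is `C[C:9]#[C:10]c1ncco1`, with the ring joined to C10 through its carbon between nitrogen and oxygen. In the cyanomethyl member it is `C[C:9]#[C:10]CC#N`, with a methylene between C10 and the cyano group.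

What would the structures lead you to expect? The forecaster reasoned that the saturated methylene would insulate the cyano group from the alkyne. It expected that group to pull electrons by induction alone, which would leave the alkyne a poor partner for the electron-rich dipole. The forecaster reasoned that the oxazole ring would be conjugated directly with the triple bond. That conjugation should lower the acceptor orbital of the alkyne and should give charge developing at C10 an outlet. The forecaster expected the oxazol-2-yl member to have the lower barrier, and it guessed how wide the gap would be.

The level is ωB97M-V/def2-TZVP//B3LYP-D3(BJ)/def2-SVP in the gas phase, the energies are given in electronic energy and a barrier is counted from the complex of the two partners, unless something else is named. On the order of the two barriers: the blind forecast that the oxazol-2-yl member would have the lower barrier holds: the barrier in electronic energy above the complex of the two partners at ωB97M-V/def2-TZVP//B3LYP-D3(BJ)/def2-SVP in the gas phase for the oxazol-2-yl member, 13.5 kcal/mol, is lower than that for the cyanomethyl member, 14.7 kcal/mol. The blind forecast of 2.5 kcal/mol for the gap by which the oxazol-2-yl member would lie below the other, both barriers taken in electronic energy above the complex of the two partners at ωB97M-V/def2-TZVP//B3LYP-D3(BJ)/def2-SVP in the gas phase, came out 1.3 kcal/mol too large, which counts as a hit. What, then, does the change of group do to the barrier? The barrier in electronic energy above the complex of the two partners at ωB97M-V/def2-TZVP//B3LYP-D3(BJ)/def2-SVP in the gas phase of the oxazol-2-yl member lies 1.2 kcal/mol below that of the cyanomethyl member.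

Now look at each transition state. For what comes next, by bond order is meant the Wiberg bond order in the IAO basis, by charge the IAO charge, at B3LYP-D3(BJ)/def2-SVP. The varied group stands on C10. The next bond to ask about is C5-C10. C5-C10 at the transition state of the cyanomethyl member, 2.25 Å, is shorter than that bond at the transition state of the oxazol-2-yl member, 2.30 Å. And the other forming bond? The two members are about the same in the C4-C9 distance and the charge on C4, all at the transition state. How do the two bonds stand within each member? C4-C9 at the transition state of the cyanomethyl member, 2.55 Å, is longer than C5-C10, 2.25 Å, and C5-C10 at the transition state of the oxazol-2-yl member, 2.30 Å, is shorter than C4-C9, 2.56 Å. The transition state is early in both members.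

What about the charges on the two alkyne carbons? The charge on C10 at the transition state of the oxazol-2-yl member, -0.13 e, is more negative than that at the transition state of the cyanomethyl member, -0.10 e, and the charge on C9 at the transition state of the cyanomethyl member, -0.04 e, is more negative than that at the transition state of the oxazol-2-yl member, 0.00 e. Across the forming bond from C10, the charge on C5 at the transition state of the oxazol-2-yl member, -0.18 e, is more positive than that at the transition state of the cyanomethyl member, -0.21 e.

Where does the step end? The reaction energy in electronic energy between the minima at the two ends of the path at ωB97M-V/def2-TZVP//B3LYP-D3(BJ)/def2-SVP in the gas phase for the cyanomethyl member, -63.7 kcal/mol, is lower than that for the oxazol-2-yl member, -59.4 kcal/mol.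

Now see the two barriers at the level of the geometries. The oxazol-2-yl member has a barrier of 13.3 kcal/mol in electronic energy above the complex of the two partners at B3LYP-D3(BJ)/def2-SVP in the gas phase for the oxazol-2-yl member. The cyanomethyl member has a barrier of 13.6 kcal/mol in electronic energy above the complex of the two partners at B3LYP-D3(BJ)/def2-SVP in the gas phase for the cyanomethyl member.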